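The forecaster could see the two structures, the bonds that change, the level and the medium, and it could see no number from the calculation. The step it looked at was this: `C[S@@:5](=[O:1])[CH2:3]/[CH:9]=[CH:2]/c1ccccc1F>>C[S:5][O:1][C@@H:2](c1ccccc1F)[CH:9]=[CH2:3]`.

As drawn, from left to right, this step is a [2,3]-sigmatropic rearrangement of an allylic sulfoxide or selenoxide (the Mislow-Evans type).

Reading the drawing as a synthetic chemist would, S5 carries a methyl group, the oxygen O1 and the allyl chain through C3. C3 is joined to C9, C9 is double-bonded to C2, and C2 bears the aromatic ring with its fluorine in the ortho position. In going to the product, C2-O1 forms and C3-S5 breaks. C9-C3 rises to a double bond, C2-C9 drops to a single bond, and S5-O1 drops to a single bond. The atoms S5, O1, C2, C9 and C3 make up a ring of five atoms at the transition state.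

The forecaster reasoned that the alkene would lose its conjugation with the fluorophenyl ring on the way to the product. It reasoned that the product should also be less stable than the sulfoxide, so the step should be uphill. That should make the barrier higher than for a plain allyl sulfoxide. The forecaster argued that the aryl group on C2 should ease the barrier by bearing partial positive character at the carbon that takes the oxygen. The forecaster inferred a figure for the barrier from these two effects. For the geometry the forecaster expected C3-S5 to be stretched and C2-O1 to be still long at the transition state. The forecaster pictured both bonds as partway through their change. It reasoned that the cyclic flow of electrons should keep the transition state from looking like the product, and it concluded that the transition state would be central.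

Now the calculation. The path runs in one stage, through a saddle point with a single imaginary frequency of 190i cm-1. The sulfur side starts from C3-S5 measuring 1.90 Å at the reactant end of the path, and the transition state has C3-S5 measuring 2.61 Å at the transition state. The forecast of 2.40 Å for C3-S5 is 0.21 Å shorter than the calculated value. On the oxygen side the product has C2-O1 measuring 1.44 Å at the product end of the path, and the transition state has C2-O1 measuring 2.05 Å at the transition state. The forecast of 2.10 Å for C2-O1 is 0.05 Å longer than the calculated value and counts as a hit.

How far have the bonds come at that point? Here, by bond order is meant the Wiberg bond order in the IAO basis, by charge the IAO charge, at B3LYP-D3(BJ)/def2-SVP. C2-O1 stands at 38% of its change in bond order at the transition state, and C3-S5 stands at 67% of its change in bond order. On average the two forming and breaking bonds stand at 52% of their change in bond order. The blind forecast that the transition state would be central holds: the saddle point is central. C3-S5 is further along than C2-O1 at the transition state. Around the rest of the ring the transition state shows C9-C3 with a bond order of 1.58 at the transition state, C2-C9 with a bond order of 1.34 and S5-O1 with a bond order of 1.15. For the sulfur, the calculation has S5 with a charge of 1.02 e at the reactant end of the path, then S5 with a charge of 0.62 e at the transition state. For the oxygen it has O1 with a charge of -0.86 e at the reactant end of the path, then O1 with a charge of -0.68 e at the transition state.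

Now the energies. Unless the sentence names something else, read every energy as electronic energy with zero-point energy at ωB97M-V/def2-TZVP on geometries from B3LYP-D3(BJ)/def2-SVP in the gas phase and every barrier as measured from the reactant at its lowest located minimum. The step as drawn comes with a 2.7 kcal/mol reaction energy in electronic energy with zero-point energy between the reactant and the product, each at its lowest located minimum at ωB97M-V/def2-TZVP//B3LYP-D3(BJ)/def2-SVP in the gas phase. To get there it has to clear a 24.4 kcal/mol barrier in electronic energy with zero-point energy above the reactant at its lowest located minimum at ωB97M-V/def2-TZVP//B3LYP-D3(BJ)/def2-SVP in the gas phase. The blind forecast of 26.0 kcal/mol for the barrier in electronic energy with zero-point energy above the reactant at its lowest located minimum at ωB97M-V/def2-TZVP//B3LYP-D3(BJ)/def2-SVP in the gas phase lies 1.6 kcal/mol over the calculated value and counts as a hit.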